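How high is the barrier of this step, and how much does that number depend on the level of theory I pick?

Start with the ring of atoms in which the bonds change, and with the drawing that holds them: `Clc1ccccc1[N:9]=[N+:3]=[N-:6].C1C[CH:5]=[CH:2]O1>>Clc1ccccc1[N:9]1[N:3]=[N:6][C@H:2]2OCC[C@@H:5]12`. On the left, N9 is the azide nitrogen joined to the chlorine-bearing benzene ring, N3 is the middle nitrogen and N6 the terminal one. In the other molecule, C5 and C2 are the two alkene carbons, and C2 is the one bonded to the ring oxygen. The step drawn here, read from left to right, is a 1,3-dipolar cycloaddition of an azide to an alkene. Two bonds form, N9-C5 and N6-C2. C5-C2 drops to a single bond, and so does N9-N3. At the saddle point, N9, N3, N6, C2 and C5 form a ring of five atoms.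

That saddle point and the minima on both sides were optimised at B3LYP-D3(BJ)/def2-SVP. Every other level here is a single point on those geometries. Some questions stand open. How high is the barrier at the geometry's own level, and what is the reaction energy there? What do the other levels give for these two numbers, and by how much does each barrier differ from the one at the geometry's own level?

Unless something else is named, an energy here is an electronic energy at B3LYP-D3(BJ)/def2-SVP in the gas phase and a barrier is counted from the separated molecules. Begin at the geometry's own level, where the calculation arrives at an 11.9 kcal/mol barrier at B3LYP-D3(BJ)/def2-SVP in the gas phase, in electronic energy, above the separated molecules. For the step as a whole, it comes to a reaction energy of -29.0 kcal/mol at B3LYP-D3(BJ)/def2-SVP in the gas phase, in electronic energy, between the separate, relaxed molecules of the two sides.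

The next two levels carry one functional name and differ in basis set, so take them in turn. The first member of the pair brings a 16.0 kcal/mol barrier at M06-2X/6-31G(d)//B3LYP-D3(BJ)/def2-SVP in the gas phase, in electronic energy, above the separated molecules. Beside that barrier stands a reaction energy of -36.5 kcal/mol at M06-2X/6-31G(d)//B3LYP-D3(BJ)/def2-SVP in the gas phase, in electronic energy, between the separate, relaxed molecules of the two sides. From B3LYP-D3(BJ)/def2-SVP to M06-2X/6-31G(d)//B3LYP-D3(BJ)/def2-SVP the barrier, counted from the separated molecules, rises by 4.1 kcal/mol; both barriers are in electronic energy in the gas phase. The other member of the pair yields a 21.2 kcal/mol barrier at M06-2X/def2-TZVP//B3LYP-D3(BJ)/def2-SVP in the gas phase, in electronic energy, above the separated molecules. For the whole step there is a reaction energy of -29.1 kcal/mol at M06-2X/def2-TZVP//B3LYP-D3(BJ)/def2-SVP in the gas phase, in electronic energy, between the separate, relaxed molecules of the two sides. From B3LYP-D3(BJ)/def2-SVP to M06-2X/def2-TZVP//B3LYP-D3(BJ)/def2-SVP the barrier, counted from the separated molecules, rises by 9.3 kcal/mol; both barriers are in electronic energy in the gas phase.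

Now comes another functional, again with two basis sets. The first of these single points gives a 16.6 kcal/mol barrier at ωB97X-D/def2-SVP//B3LYP-D3(BJ)/def2-SVP in the gas phase, in electronic energy, above the separated molecules. Its companion for the whole step is a reaction energy of -36.1 kcal/mol at ωB97X-D/def2-SVP//B3LYP-D3(BJ)/def2-SVP in the gas phase, in electronic energy, between the separate, relaxed molecules of the two sides. From B3LYP-D3(BJ)/def2-SVP to ωB97X-D/def2-SVP//B3LYP-D3(BJ)/def2-SVP the barrier, counted from the separated molecules, rises by 4.7 kcal/mol; both barriers are in electronic energy in the gas phase. With the other basis set, the saddle point comes out at a 20.4 kcal/mol barrier at ωB97X-D/def2-TZVP//B3LYP-D3(BJ)/def2-SVP in the gas phase, in electronic energy, above the separated molecules. The step itself then has a reaction energy of -30.2 kcal/mol at ωB97X-D/def2-TZVP//B3LYP-D3(BJ)/def2-SVP in the gas phase, in electronic energy, between the separate, relaxed molecules of the two sides. From B3LYP-D3(BJ)/def2-SVP to ωB97X-D/def2-TZVP//B3LYP-D3(BJ)/def2-SVP the barrier, counted from the separated molecules, rises by 8.5 kcal/mol; both barriers are in electronic energy in the gas phase.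

One level remains, and it has a functional of its own. Here the calculation yields an 18.3 kcal/mol barrier at ωB97M-V/def2-TZVP//B3LYP-D3(BJ)/def2-SVP in the gas phase, in electronic energy, above the separated molecules. The step as a whole carries a reaction energy of -33.4 kcal/mol at ωB97M-V/def2-TZVP//B3LYP-D3(BJ)/def2-SVP in the gas phase, in electronic energy, between the separate, relaxed molecules of the two sides. From B3LYP-D3(BJ)/def2-SVP to ωB97M-V/def2-TZVP//B3LYP-D3(BJ)/def2-SVP the barrier, counted from the separated molecules, rises by 6.4 kcal/mol; both barriers are in electronic energy in the gas phase.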